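`[Pd:3](<-[P:5](C)(c1ccccc1)C)([Cl:6])[C@@H:2]([CH2:4]c1nc2c(cc(Cl)c(c2)Cl)n1COC(CO)CO)C(OC)=O`

A: Next to the metal sit a phosphorus, P5, with its methyl groups and phenyl ring, a chlorine, Cl6, and C2, which carries a methyl ester and is bonded to C4, the carbon that bears the benzimidazole ring. The step reads `[Pd:3](<-[P:5](C)(c1ccccc1)C)([Cl:6])[C@@H:2]([CH2:4]c1nc2c(cc(Cl)c(c2)Cl)n1COC(CO)CO)C(OC)=O>>[PdH:3]<-1([Cl:6])(<-[CH:2](=[CH:4]1c1nc2c(n1COC(CO)CO)cc(Cl)c(Cl)c2)C(OC)=O)<-[P:5](c1ccccc1)(C)C`.

B: In kind, the step is a beta-hydride elimination at palladium.

A: Where do the numbers come from?

B: The origin of the geometries and energies is the neural network potential OrbMol v2.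

A: What does the metal hold?

B: At the start Pd3 bears dimethylphenylphosphine and chloride. It is not drawn, but at the start H4 and C4 are already held by Pd3, an agostic contact. By the drawing, Pd3-H4 forms, and C4-H4 breaks; C4 joins Pd3 as part of the bound alkene. On Pd3, C2 lies opposite P5 at the start and the former H4 opposite Cl6 at the end; forms with the ligands rearranged were not computed.

A: The forecaster saw a note on the starting form, the drawing and the kind of step, and no number. It reasoned that with the hydrogen already leaning on the metal, the carbon-hydrogen bond came pre-stretched, a site stood open, and the step amounted to a slide of H4 from C4 onto Pd3 inside a compact ring, which pointed to a small barrier. It judged the neutral metal less electrophilic than a cationic one, yet it saw the place across from chloride as a good seat for a forming hydride, and it expected the change from alkyl to alkene to ease the tense pairing of strong donors across the metal. It took the ester on C2 to make the alkene electron-poor and ready to accept back-donation from the electron-rich metal. It counted the benzimidazole ring on C4 as weakening the bond to H4 and as conjugating with the new double bond. Against all this it weighed the trade of a strong carbon-hydrogen bond and a metal-carbon bond for a hydride and a side-on alkene, which it thought carried a real cost, and it settled on a small climb and a mildly uphill end. It placed the saddle point late-ish in the hydrogen transfer, with the new metal-hydrogen bond already near a hydride length and the old bond well stretched.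

B: What stands behind the energies?

A: OrbMol v2 aims to copy ωB97M-V/def2-TZVPD, and a small network trained at that level on like steps corrected the electronic energies.

B: What is the energy scale?

A: Barriers start from the first minimum, in gas-phase electronic energy.

B: What does the step cost?

A: The step takes a climb of 3.2 kcal/mol to the saddle point.

A: One starting conformer underlies the barrier.

B: On the barrier the forecaster said 5.0 kcal/mol, which is 1.8 kcal/mol too high.

A: And the outcome?

B: The end lies 1.7 kcal/mol above the start. The guess for end minus start, 3.0 kcal/mol, was 1.3 kcal/mol too high. In one direction, forward or back, the barrier lies near the method's error.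

A: What do the forming and breaking bonds do?

B: C4-H4 is 1.23 Å at the start and 1.66 Å at the transition state. The guess for C4-H4 in the transition state, 1.50 Å, came out 0.16 Å too short. At the transition state Pd3-H4 is 1.56 Å, at the end 1.53 Å. On Pd3-H4 at the transition state the forecaster offered 1.60 Å, which is 0.04 Å too long.

A: And the carbons on the metal?

B: At the start Pd3-C4 is 2.23 Å, at the transition state 2.19 Å. Pd3-C2 measures 2.16 Å at the transition state, against 2.07 Å at the start and 2.22 Å at the end. C2-C4 moves from 1.48 Å at the start to 1.41 Å at the saddle point and to 1.38 Å at the end. The bound alkene ends with its two groups on one side of the double bond.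

A: And the other atoms on the metal?

B: At the start Pd3-P5 is 2.32 Å, at the transition state 2.28 Å, at the end 2.25 Å. At the transition state Pd3-Cl6 is 2.35 Å; it is 2.31 Å at the start and 2.39 Å at the end.

A: What is missing from the energies?

B: Electronic energies contain no zero-point energy, while a hydrogen moves in this step.

A: How far does the calculation reach?

B: The other steps of the cycle were not calculated.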